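Let us start with what is on the board, `O=[N+]([O-])c1ccc(/[CH:7]=[S+:2]/[O-:5])cc1.FC(F)(F)[C:3]#[CH:9]>>O=[N+]([O-])c1ccc([C@H:7]2[S:2][O:5][C:3](C(F)(F)F)=[CH:9]2)cc1`, and read the groups off it. C7 carries a hydrogen and the 4-nitrophenyl ring, S2 stands between C7 and O5, and the alkyne has a trifluoromethyl group on C3 and a hydrogen on C9. Now we write the partner reaction beside it, `CC(C)/[CH:7]=[S+:2]/[O-:5].FC(F)(F)[C:3]#[CH:9]>>CC(C)[C@H:7]1[S:2][O:5][C:3](C(F)(F)F)=[CH:9]1`. Here an isopropyl group stands on C7 in place of the ring, and the alkyne is the same molecule. The one change therefore sits directly on an atom that acquires a new bond. Two bonds form, C7-C9 and O5-C3, C7-S2 drops to a single bond, C3-C9 drops from a triple to a double bond, and a ring of five atoms closes.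

What should swapping that one group do to the barrier? The forecaster reasoned that the trifluoromethyl group left the alkyne short of electrons, so that the filled orbital of the dipole should push into the empty orbital of the alkyne. An isopropyl group should raise that filled orbital and should ease the partial positive character expected at C7. The forecaster expected the 4-nitrophenyl group to pull that orbital down and to give up conjugation with the ring on the way to the transition state. The forecaster concluded that the isopropyl member would have the lower barrier and that a definite gap would separate the two.

Energies are given in electronic energy at ωB97M-V/def2-TZVP//B3LYP-D3(BJ)/def2-SVP in the gas phase, unless something else is named, and a barrier is counted from the separated molecules. On the ordering of the two members, the blind forecast that the isopropyl member would have the lower barrier does not hold: the barrier in electronic energy above the separated molecules at ωB97M-V/def2-TZVP//B3LYP-D3(BJ)/def2-SVP in the gas phase for the isopropyl member, 19.2 kcal/mol, is higher than that for the 4-nitrophenyl member, 17.7 kcal/mol. Regarding the size of the separation, the blind forecast of 2.5 kcal/mol for the gap by which the isopropyl member would lie below the other, both barriers taken in electronic energy above the separated molecules at ωB97M-V/def2-TZVP//B3LYP-D3(BJ)/def2-SVP in the gas phase, came out 4.0 kcal/mol too large. Set side by side, the barrier in electronic energy above the separated molecules at ωB97M-V/def2-TZVP//B3LYP-D3(BJ)/def2-SVP in the gas phase of the 4-nitrophenyl member lies 1.5 kcal/mol below that of the isopropyl member.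

Now we look at each transition state, where the reacting atoms form a ring of five atoms. The group we changed sits on C7, and the bond to ask about next is C7-C9. The 4-nitrophenyl member shows lengths of 2.24 Å for C7-C9 and 2.10 Å for O5-C3 at the transition state of the 4-nitrophenyl member, and the isopropyl member shows lengths of 2.23 Å for C7-C9 and 2.15 Å for O5-C3 at the transition state of the isopropyl member. Bond orders are Wiberg bond orders in the IAO basis, at B3LYP-D3(BJ)/def2-SVP. The two members are about the same in the C7-C9 distance, the mean share of their change in bond order that the two forming bonds have made and the synchronicity, all at the transition state.

That leaves O5-C3, the bond at the other end of the forming ring. O5-C3 at the transition state of the isopropyl member, 2.15 Å, is longer than that bond at the transition state of the 4-nitrophenyl member, 2.10 Å.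

Where does each saddle point stand on its path? In the calculation, the transition state is early in both members.

And where does the step end for each member? The reaction energy in electronic energy between the separate, relaxed molecules of the two sides at ωB97M-V/def2-TZVP//B3LYP-D3(BJ)/def2-SVP in the gas phase for the 4-nitrophenyl member, -56.5 kcal/mol, is higher than that for the isopropyl member, -57.6 kcal/mol.

To close, the barrier in electronic energy above the separated molecules at B3LYP-D3(BJ)/def2-SVP in the gas phase for the isopropyl member, 9.2 kcal/mol, and that for the 4-nitrophenyl member, 9.1 kcal/mol, are about the same.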